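I start with what the forecaster could see, and what not. It had the two drawn molecules, the list of bonds that change, the method and the medium. It had no computed number at all. I go the same way, from the structures.

Partner A is `CC(=O)[CH:2]=[N+:9]=[N-:6]`, which bears C2, N6 and N9, and partner B is `[CH2:8]=[C:7](C)C(C)=O`, which bears C7 and C8. I read the labels. In partner A, C2 bears an acetyl group and a hydrogen, N9 is the middle nitrogen, N6 is the terminal one. In partner B, C7 bears a methyl group and an acetyl group, and C8 is the open methylene end. The product `CC(=O)[C@@H:2]1[N:9]=[N:6][CH2:8][C@@:7]1(C)C(C)=O` is a ring of five atoms as drawn. C2-C7 forms. N6-C8 forms. C7-C8 drops to a single bond, and so does C2-N9. In the product C7 has four carbon neighbours.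

Now the forecast, retold briefly. The forecaster pictured a single transition state in which the ring closes. It reasoned that the acetyl group on C2 would pull electron density out of the three-atom component, and that its carbon end should therefore be less reactive. It argued that the carbon end would normally go for C8, since the acetyl group of the alkene sits on C7. The pairing asked for here should then be an electronic mismatch, in the forecaster's view. It also expected the two substituted carbons to get in each other's way, because C7 becomes a quaternary centre. Both effects, it thought, should push the barrier above that of an unencumbered case of the same kind. For the geometry, the forecaster expected C2-C7 to be the longer contact and N6-C8 the more advanced one. It reasoned that the two lengths should still lie close to each other, since neither pairing would be strongly polarised in this orientation. From the barrier it had in mind and from such lengths, the forecaster concluded that the transition state would be central.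

That is the forecast. I commit to it and go to the calculation, one item at a time.

Geometry is my opening question. The reacting atoms form a ring of five atoms at the saddle point. What is the carbon-carbon contact there? The optimised structure has a C2-C7 distance of 2.32 Å at the transition state. The forecast of 2.36 Å for C2-C7 came out 0.04 Å too long, which counts as a hit. For scale I note where this bond ends up: a C2-C7 distance of 1.56 Å at the product end of the path.

Next the contact from nitrogen to the methylene end. Here the saddle point shows an N6-C8 distance of 2.02 Å at the transition state. On this length, the forecast of 2.28 Å for N6-C8 came out 0.26 Å too long. The finished bond comes out with an N6-C8 distance of 1.48 Å at the product end of the path.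

Now the height. I need a convention before I name an energy: barriers are counted from the separated molecules; unless something else is named they are given in electronic energy, in the gas phase, at ωB97M-V/def2-TZVP//B3LYP-D3(BJ)/def2-SVP. With that fixed, the climb is a barrier in electronic energy above the separated molecules at ωB97M-V/def2-TZVP//B3LYP-D3(BJ)/def2-SVP in the gas phase that comes to 17.7 kcal/mol. The blind forecast of 19.0 kcal/mol for the barrier in electronic energy above the separated molecules at ωB97M-V/def2-TZVP//B3LYP-D3(BJ)/def2-SVP in the gas phase came out 1.3 kcal/mol too high, which counts as a hit. I also want the other side of the hill. The calculation finds a reaction energy in electronic energy between the separate, relaxed molecules of the two sides at ωB97M-V/def2-TZVP//B3LYP-D3(BJ)/def2-SVP in the gas phase that comes to -29.4 kcal/mol.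

What remains is how far the bonds have come at the top. A word on the measures: the bond orders are of Wiberg's kind, in the IAO basis and the charges are IAO charges, at B3LYP-D3(BJ)/def2-SVP. For the carbon-carbon bond, C2-C7 has made 33% of its change in bond order at the transition state. For the nitrogen-carbon bond, N6-C8 has made 45% of its change in bond order. I pool the two: on average the two forming bonds stand at 39% of their change in bond order. The old bonds get a look as well, with a C7-C8 bond order of 1.43 and an N9-N6 bond order of 2.22. As to the course, along the path the bonds change in one stage. Where on the path does the saddle point sit? The blind forecast that the transition state would be central does not hold: the transition state is early.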